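`COC(=O)[CH:5]=[N+:2]=[N-:8].CS(=O)(=O)[C:4]#[N:6]`

Among C5-C4, N8-N6, C5-N2 and C4-N6, which bonds have to be made and which have to lose bond order in `COC(=O)[CH:5]=[N+:2]=[N-:8].CS(=O)(=O)[C:4]#[N:6]>>COC(=O)[C@H:5]1[N:2]=[N:8][N:6]=[C:4]1S(C)(=O)=O`?

The step drawn here, read from left to right, is a 1,3-dipolar cycloaddition of a diazo compound to a nitrile.

C5-C4 and N8-N6 are the two bonds to be made; neither exists in the reactants. C5-N2 drops to a single bond. C4-N6, drawn as a triple bond in the nitrile, stands as a double bond in the product. No bond breaks as drawn: every atom keeps the neighbours it had.

What are the two molecules? The diazo compound is methyl diazoacetate. Its chain of three reacting atoms runs C5, N2, N8. C5 carries one hydrogen and the methyl ester group, N2 carries the formal positive charge, and N8, at the end of the chain, carries the formal negative charge. The nitrile is methanesulfonyl cyanide. Its two reacting atoms are C4, which carries the methylsulfonyl group, and N6, which carries no further group.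

Which end meets which? As drawn, C5 joins C4 and N8 joins N6, so the ester-bearing carbon and the sulfonyl-bearing carbon become neighbours. At the saddle point the reacting atoms form a ring of five atoms, and the ester carbonyl group is s-cis to the C5-N2 bond.

What is new in the product? It has a ring of five atoms, two carbons and three nitrogens, running C5, N2, N8, N6, C4. C5 is now a stereocentre bearing its hydrogen and the ester group, C4 bears the methylsulfonyl group, and the formal charges are gone.

On geometries from B3LYP-D3(BJ)/def2-SVP throughout: electronic energies in the gas phase, with barriers from the separated molecules. At B3LYP/def2-SVP this step's barrier is 12.0 kcal/mol, at B3LYP-D3(BJ)/def2-SVP 3.6 kcal/mol: a move by -8.4 kcal/mol. Eight of ten of the 44 steps of its class computed alike show a move between -8.7 kcal/mol and -5.2 kcal/mol, with a median of -6.6 kcal/mol: this step lies inside that span. For a next step of this class computed alike: add the class's median to the barrier at B3LYP/def2-SVP and allow for 2.1 kcal/mol: in eight of ten or more of these steps the sum lay that near the barrier at B3LYP-D3(BJ)/def2-SVP. For this step the sum is 5.4 kcal/mol and the barrier at B3LYP-D3(BJ)/def2-SVP 3.6 kcal/mol: 1.8 kcal/mol apart, within the allowance; without the median added the miss is 8.4 kcal/mol; this step is one of the 44 steps counted.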